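Bonds to make and break in `CC[N+:6]([CH-:9][CH:2]=[CH2:1])=[CH2:7]>>CC[N:6]1[CH:9]=[CH:2][CH2:1][CH2:7]1`: C7-C1 is the one to make, between the two methylene ends of the chain, and none has to break. The starting material is neutral overall but carries two formal charges on neighbouring atoms: N6 has the plus and C9 the minus. N6 bears an ethyl group and holds two further carbons, C7 through a double bond and C9 through a single bond. C7 is a bare methylene end with two hydrogens. C9 has one hydrogen and a vinyl group, in which C2 is double-bonded to the terminal methylene carbon C1. In the same step, N6-C7 drops to a single bond, C2-C1 drops to a single bond and C9-C2 rises to a double bond. The product is a neutral five-membered ring holding one nitrogen. C1 and C7 are now neighbouring methylene groups of that ring.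

35 reactions that we have computed ourselves make up a card (a summary in numbers, counted over reactions of one class) of this reaction's class: each is, as drawn, a 1,5-electrocyclisation of a C-vinyl azomethine ylide; without exception they start from an azomethine ylide with a CH2 end, a vinyl group as the only group on its other carbon and a carbon group other than methyl on nitrogen. Measured from the minimum at the reactant end of the path, every barrier here is an electronic energy at ωB97M-V/def2-TZVP//B3LYP-D3(BJ)/def2-SVP in the gas phase. From 7.6 kcal/mol to 9.4 kcal/mol run the middle eight tenths of the card's barriers; the median of all is 8.1 kcal/mol. How far the median of the others carries as an estimate, the members show: left out in turn and given it, they are missed by 0.8 kcal/mol on the mean; for 89% of them it lies within two kcal/mol. The card's estimate for this reaction, made without it, comes to 8.1 kcal/mol. For this reaction the calculation gives a barrier of 10.3 kcal/mol. Of the card's barriers eight in ten fill a range, and this one lies over its upper end. The estimate missed by 2.2 kcal/mol, too low; that is larger than the card's mean error of 0.8 kcal/mol. At the saddle point, C7-C1 measures 2.46 Å to 2.52 Å in eight of ten of the card's reactions, 2.49 Å by the card's estimate and 2.45 Å in the calculation.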